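On seeing `c1(C)c2c(CC[C@](C)(O2)C(=O)N2CCN([c:1]3[cH:7][c:4](N4CCCC4)nc(n3)N3CCCC3)CC2)c(C)c(c1C)O.F[C:9](F)F>>[C@@]1(C)(CCc2c(c(O)c(C)c(C)c2O1)C)C(=O)N1CCN([C:1]2[C@@H:7]([C:9](F)(F)F)[C:4](=NC(=N2)N2CCCC2)N2CCCC2)CC1`, the forecaster thought of a strongly electrophilic radical meeting a ring. As drawn, the step is an addition of a small carbon radical to a carbon of a six-membered aromatic ring. The ring is a pyrimidine, and C7 is the ring carbon with a hydrogen on it, set between C1 and C4. C1 carries a piperazine nitrogen and C4 a pyrrolidine nitrogen. The carbon of the trifluoromethyl radical is C9. As drawn, C7-C9 forms, C1-C7 and C7-C4 drop to single bonds, and the product has its unpaired electron on C1.

The forecaster reasoned that both nitrogens would push electron density onto C7. It judged C7 to be the most electron-rich position of the ring. The forecaster pictured the radical as made electrophilic by its three fluorines and expected an excellent polar match. The forecaster argued that charge transfer from the ring to the radical should stabilise the transition state strongly. The forecaster assumed that dispersion attraction between the large substrate and the radical would lower the energy further. The forecaster concluded that the barrier should be small and positive. The forecaster reasoned that a strong carbon-carbon bond would form and that the amino groups would stabilise the resulting radical. It inferred that the transition state should come early and that the forming C7-C9 bond should remain long.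

Now to the computed result. To read the energies, barriers count from the separate molecules, as gas-phase electronic energy. The source of both geometries and energies is OrbMol v2, a neural network potential. A synthetic chemist asks first how high the step is, and the calculation shows a barrier of 3.2 kcal/mol. The blind forecast of 1.0 kcal/mol for the barrier was 2.2 kcal/mol too low. For the energy balance of the step, the figure is a -12.7 kcal/mol reaction energy between the separate, relaxed molecules of the two sides. The path started from one initial conformer.

Next come the two ring bonds at C7, picture by picture. The first of them shows C1-C7 measuring 1.40 Å at the path's reactant end, a C1-C7 distance of 1.43 Å at the saddle and a C1-C7 distance of 1.50 Å at the product end. On the other side of C7, the optimised structures have a C7-C4 length of 1.40 Å in the path's first minimum, a C7-C4 distance of 1.44 Å in the transition structure and a C7-C4 distance of 1.51 Å at the product end.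

That leaves the new bond between the ring and the trifluoromethyl carbon. Here the structures show C7-C9 measuring 1.53 Å in the path's last minimum and a C7-C9 distance of 2.07 Å in the transition structure. The guess of 2.40 Å for C7-C9 was 0.33 Å too long. The potential was built to copy ωB97M-V in def2-TZVPD. The energy of the separated reactants was raised by four tenths of a kcal/mol, to match DFT on similar steps.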